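Start with what the drawing gives you, the groups that sit on and next to the reacting atoms: `[F:4][C:6][F:8].CC(C)(c1ccccc1F)[C:1]#[CH:2]>>CC(C)(c1ccccc1F)[C:1]1=[CH:2][C@@:6]1([F:4])[F:8]`. As drawn, from left to right, this step is an addition of a singlet carbene to an alkyne (a cyclopropene forms).

What sits on the carbene carbon? C6 carries two fluorines, F4 and F8, and nothing else: two bonds, with no hydrogen and no carbon neighbour. Now look at the partner. Its reacting atoms are the two alkyne carbons, C1 and C2, joined by a triple bond at the end of the chain. C2 is the terminal carbon and bears one hydrogen. And C1? It bears a quaternary carbon, which holds two methyl groups and a benzene ring and has no hydrogen of its own. That ring carries a fluorine on the carbon next to the point of attachment. This fluorine has no label, and none of the bonds that change touches it.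

Which bonds change, then? Two bonds form, C6-C1 and C6-C2, and both start from the same carbon. Does anything break? As drawn, nothing does: every atom of the two molecules stands in the one product. The link between C1 and C2 stays, drawn as a triple bond on the left and as a double bond on the right. What is new in the product? A three-membered ring of C1, C2 and C6, in which C6 bears its two fluorines, C2 its hydrogen and C1 the quaternary carbon.

Barriers from the separated molecules, in electronic energy, in the gas phase, on geometries optimised at B3LYP-D3(BJ)/def2-SVP. 5.1 kcal/mol at B3LYP-D3(BJ)/def2-SVP, 8.2 kcal/mol at B3LYP-D3(BJ)/def2-TZVP: this step's barrier moves by +3.1 kcal/mol between the two. Its class, 30 steps computed alike, has a median of +2.9 kcal/mol for that change, with eight of ten from +2.3 kcal/mol to +3.5 kcal/mol: this step lies inside that span. For a next step of this class computed alike: add the class's median to the barrier at B3LYP-D3(BJ)/def2-SVP and allow for 0.6 kcal/mol: in eight of ten or more of these steps the sum lay that near the barrier at B3LYP-D3(BJ)/def2-TZVP. For this step too the sum came within the allowance: 8.0 kcal/mol, 0.2 kcal/mol from its barrier at B3LYP-D3(BJ)/def2-TZVP; with nothing added the two barriers lie 3.1 kcal/mol apart; this step is one of the 30 steps counted.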